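`CC(=O)[CH:8]=[N+:6]=[N-:4].COB(OC)[C:9]#[CH:7]`

An acetyl group sits on C8 of the diazo compound, and C8 also bears one hydrogen and the chain of N6 and N4. A boron atom with two methoxy groups sits on C9 of the alkyne, and the neighbouring carbon C7 bears one hydrogen and nothing else. The step as drawn is `CC(=O)[CH:8]=[N+:6]=[N-:4].COB(OC)[C:9]#[CH:7]>>COB(OC)[C:9]1=[CH:7][N:4]=[N:6][C@@H:8]1C(C)=O`.

Which atom meets which? The product joins C8 to C9 and N4 to C7. So the carbon with the acetyl group meets the carbon with the boron atom, and the outer nitrogen meets the end of the alkyne that carries hydrogen. Both new bonds belong to this one step.

What happens to the bonds already there? C8-N6 is double in the diazo compound and drops to a single bond. C9-C7 is triple in the alkyne and drops to a double bond. N6-N4 is drawn as a double bond on both sides, but the formal charges on it, plus on N6 and minus on N4, are gone from the product.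

What has been built at the end? The atoms C8, N6, N4, C7 and C9 close into a five-membered ring with its two nitrogens side by side. C8 is a stereocentre, with single bonds to its hydrogen, the acetyl group, N6 and C9. C9 keeps the boron atom and C7 keeps its hydrogen, and these two carbons share the ring's carbon-carbon double bond.

What stands between the two ends of the path? In the calculation the reacting atoms form a ring of five atoms at the transition state, with the acetyl group's carbonyl turned s-trans to the reacting C8-N6 double bond.

How high is that saddle point? No structure was relaxed in a solvent: each number there rests on single points at the gas-phase geometries and is set against the gas phase; energies are electronic, at B3LYP-D3(BJ)/def2-SVP, the barrier counted from the complex of the two partners; 0.5 kcal/mol or less counts as about the same. The calculation finds for this step a barrier of 20.9 kcal/mol in the gas phase.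

In the conductor-like model acetonitrile raises the barrier by 1.0 kcal/mol and toluene raises it by 0.5 kcal/mol: the second counts as about the same as in the gas phase. In SMD acetonitrile raises the barrier by 0.3 kcal/mol and toluene lowers it by 0.1 kcal/mol: both count as about the same as in the gas phase. Between the conductor-like model and SMD the barrier differs most for acetonitrile: by 0.7 kcal/mol, SMD's being the lower.

Charges are IAO charges. The labelled atoms are the diazo carbon C8, the nitrogens N6 and N4, and the alkyne carbons C9 and C7: C8-C9 and N4-C7 form, C8-N6 drops to a single bond and C9-C7 drops to a double bond. Signs aside, the labelled atoms bear 0.25 e less charge at the transition state than at the reactant end of the path. In every 100 steps computed alike whose labelled atoms bear over 0.10 e less charge, signs aside, at the transition state, acetonitrile in the conductor-like model lowers the barrier in 31, raises it in 33 and leaves it about the same in 36: this step belongs to the 33 with the higher barrier; in SMD acetonitrile leaves this step's barrier about the same.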